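`CO/[CH:8]=[CH:9]/[CH:6]=[CH2:3].C=CC(=O)[CH:1]=[CH2:7]`

What does replacing the methoxy group on C8 by a nitro group do to the barrier of this cycloaddition, and to its transition state?

The methoxy member is drawn as `CO/[CH:8]=[CH:9]/[CH:6]=[CH2:3].C=CC(=O)[CH:1]=[CH2:7]>>C=CC(=O)[C@H:1]1[CH2:3][CH:6]=[CH:9][C@@H:8](OC)[CH2:7]1`, and the nitro member as `O=[N+]([O-])/[CH:8]=[CH:9]/[CH:6]=[CH2:3].C=CC(=O)[CH:1]=[CH2:7]>>C=CC(=O)[C@@H:1]1[CH2:3][CH:6]=[CH:9][C@H:8]([N+](=O)[O-])[CH2:7]1`. In both, the varied group sits directly on C8, a terminal carbon of the diene and one of the atoms that gains a bond. The carbonyl group sits on C1, the reacting carbon of the ketone whose other end is C7. The second vinyl group of the ketone stands outside the reacting atoms. C3-C1 and C8-C7 form, so a new six-membered ring closes. C6-C9 rises to a double bond, while C3-C6, C8-C9 and C1-C7 drop to single bonds. The transition state of each member is endo, with the ketone's carbonyl group s-cis to the reacting C1-C7 double bond.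

The forecaster reasoned that the ketone would act as the acceptor. It expected a diene made electron-rich to give the best pairing. The forecaster thought the methoxy group would raise the filled orbital of the diene and narrow the gap to the empty orbital of the enone. It reasoned that the nitro group would pull density out of the diene and leave an acceptor facing an acceptor. The forecaster expected the orientation that joins C8 to C7 to weaken the methoxy advantage without removing it. The forecaster concluded that the methoxy diene would have the lower barrier by a clear gap.

Energies are given in electronic energy at ωB97M-V/def2-TZVP//B3LYP-D3(BJ)/def2-SVP in the gas phase, unless something else is named, and a barrier is counted from the separated molecules. Between the two dienes, the blind forecast that the methoxy member would have the lower barrier does not hold: the barrier in electronic energy above the separated molecules at ωB97M-V/def2-TZVP//B3LYP-D3(BJ)/def2-SVP in the gas phase for the methoxy member, 16.5 kcal/mol, is higher than that for the nitro member, 14.4 kcal/mol. The blind forecast of 3.0 kcal/mol for the gap by which the methoxy member would lie below the other, both barriers taken in electronic energy above the separated molecules at ωB97M-V/def2-TZVP//B3LYP-D3(BJ)/def2-SVP in the gas phase, came out 5.1 kcal/mol too large. Going from the methoxy group to the nitro group on C8, the barrier in electronic energy above the separated molecules at ωB97M-V/def2-TZVP//B3LYP-D3(BJ)/def2-SVP in the gas phase of the nitro member lies 2.1 kcal/mol below that of the methoxy member.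

The bond to ask about next is C8-C7, at the carbon that carries the group, and then C3-C1 at the other end of the diene. By bond order is meant the Wiberg bond order in the IAO basis, at B3LYP-D3(BJ)/def2-SVP. For these two bonds, the two members are about the same in the mean share of their change in bond order that the two forming bonds have made, the share of its change in bond order that C3-C1 has made, the share of its change in bond order that C8-C7 has made and the synchronicity, all at the transition state. On the position along the path, the transition state is early in both members.

The step ends at the cycloadducts, and the reaction energy in electronic energy between the separate, relaxed molecules of the two sides at ωB97M-V/def2-TZVP//B3LYP-D3(BJ)/def2-SVP in the gas phase for the nitro member, -46.7 kcal/mol, is lower than that for the methoxy member, -41.6 kcal/mol. Finally, the two members also have barriers at a second level: the barrier in electronic energy above the separated molecules at B3LYP-D3(BJ)/def2-SVP in the gas phase for the methoxy member, 10.5 kcal/mol, is higher than that for the nitro member, 7.9 kcal/mol.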